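Student: How high is the barrier for this step, and how far does that number differ from one level of theory to another?

Tutor: Start with the drawing, before any number. The reaction is `[CH2:3]=[CH2:7].[H]/N=[C:9](\C(=O)O)[NH2:6]>>[H]/N=[C:9](\C(=O)O)[CH2:7][CH2:3][NH2:6]`. On the left, C9 carries three groups: the carboxylic acid group, the nitrogen doubly bonded to it with its hydrogen, and the amino group, whose nitrogen is N6. C3 and C7 are the two ends of the carbon-carbon double bond, and each bears two hydrogens. On the right, N6 is bonded to C3, C7 is bonded to C9, and the acid group and the doubly bonded nitrogen are still on C9. Comparing the two sides, C7-C9 forms, C3-N6 forms, C9-N6 breaks, and C7-C3 drops to a single bond. The two methylene carbons end up between C9 and N6.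

At the saddle point the reacting atoms C3, C7, C9 and N6 form a ring of four atoms. That saddle point and the minima on both sides were optimised at B3LYP-D3(BJ)/def2-SVP. Every other level in this account is a single point on those geometries.

Two questions are open. How high does the saddle point stand above the separated molecules at each level? And how large is the gap between each single point and the level of the geometry?

One convention comes in here: unless something else is named, an energy here is an electronic energy at B3LYP-D3(BJ)/def2-SVP in the gas phase, and a barrier is counted from the separated molecules. The step has a barrier of 48.4 kcal/mol in electronic energy above the separated molecules at B3LYP-D3(BJ)/def2-SVP in the gas phase. The first single point gives a barrier of 54.5 kcal/mol in electronic energy above the separated molecules at B3LYP/def2-SVP//B3LYP-D3(BJ)/def2-SVP in the gas phase. A second one gives a barrier of 53.1 kcal/mol in electronic energy above the separated molecules at M06-2X/def2-TZVP//B3LYP-D3(BJ)/def2-SVP in the gas phase. The third comes to a barrier of 53.3 kcal/mol in electronic energy above the separated molecules at ωB97M-V/def2-TZVP//B3LYP-D3(BJ)/def2-SVP in the gas phase.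

Now take each single point against the level of the geometry, in the same order. Going from B3LYP-D3(BJ)/def2-SVP to B3LYP/def2-SVP//B3LYP-D3(BJ)/def2-SVP, in electronic energy in the gas phase, raises the barrier, counted from the separated molecules, by 6.1 kcal/mol. Next, going from B3LYP-D3(BJ)/def2-SVP to M06-2X/def2-TZVP//B3LYP-D3(BJ)/def2-SVP, in electronic energy in the gas phase, raises the barrier, counted from the separated molecules, by 4.7 kcal/mol. Finally, going from B3LYP-D3(BJ)/def2-SVP to ωB97M-V/def2-TZVP//B3LYP-D3(BJ)/def2-SVP, in electronic energy in the gas phase, raises the barrier, counted from the separated molecules, by 4.9 kcal/mol.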